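How far can the median of a class stand in for one of its members? Notes to self on one test of that question.

The case is `[H]/N=C\[N+:8](N)=[C-:3]\[H].C=[CH:5]C>>[H]/N=C\[N:8](N)[CH2:3][C:5](=C)C`. One partner is `[H]/[C-:3]=[N+:8](N)/C=N\[H]`: C3 carries a formal negative charge and a hydrogen, and it is drawn with a double bond to N8, which carries the formal positive charge, an amino group and the imine carbon. The other partner is `C=[CH:5]C`, where C5 is the inner carbon of the double bond and holds H5 and a methyl group. In the product `[H]/N=C\[N:8](N)[CH2:3][C:5](=C)C` the formal charges are gone. Reading the two sides against one another: C3-H5 forms, C3-C5 forms, C5-H5 breaks, and C3-N8 drops to a single bond. The net picture is that C3 takes both H5 and C5, and the double bond of the second partner stays where it was drawn. At the saddle point C3, C5 and H5 make a ring of three atoms, with C3-N8 lying outside it.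

What makes this a class, and over which reactions are its numbers counted?

The members of the class share this much: C3-H5 and C3-C5 form, C5-H5 breaks, and C3-N8 changes its bond order, from two reactant molecules, in the RGD1 data set, computed anew at B3LYP-D3(BJ)/def2-SVP. Nothing else is shared by rule. The numbers of the class are counted over 36 of the reactions of this class from the RGD1 data set that we have computed anew, each with a path of our own that joins its two ends.

Lengths come next, since geometry can be asked about without an energy scale. What span do the transition states cover? For the new bond to hydrogen the calculations give a 10th-percentile C3-H5 length of 1.18 Å at the transition states of the class and a 90th-percentile C3-H5 length of 1.24 Å. For the other two bonds I have only the bottom of the spread: a 10th-percentile C3-C5 length of 2.20 Å and a 10th-percentile C5-H5 length of 1.36 Å.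

What does the card say for this reaction, and what does its own saddle point have? For the bond to hydrogen, the class card's estimate of 1.22 Å for C3-H5 at the transition state, made without this reaction, came out 0.02 Å too short. For the carbon-carbon bond, the class card's estimate of 2.30 Å for C3-C5 at the transition state, made without this reaction, came out 0.09 Å too long. For the bond that goes, the class card's estimate of 1.45 Å for C5-H5 at the transition state, made without this reaction, came out 0.09 Å too long. The optimised saddle point itself has 1.24 Å for C3-H5 and 2.21 Å for C3-C5 and 1.36 Å for C5-H5 at the transition state. As for its place on the path, the transition state is central.

Now the energies. Convention, to be noted once: energies are given in electronic energy at ωB97M-V/def2-TZVP//B3LYP-D3(BJ)/def2-SVP in the gas phase, unless something else is named, and a barrier is counted from the complex of the two partners.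

Where does the class sit? Its anchor is a median barrier of the class of 29.7 kcal/mol in electronic energy above the complex of the two partners, and alongside it stands a median reaction energy of the class of -51.1 kcal/mol in electronic energy.

How did the card do on this reaction? Here the class card's estimate of 29.8 kcal/mol for the barrier in electronic energy above the complex of the two partners at ωB97M-V/def2-TZVP//B3LYP-D3(BJ)/def2-SVP in the gas phase, made without this reaction, came out 5.0 kcal/mol too high. How good is the card across its own list? The count comes to a mean absolute error of 5.3 kcal/mol for the card's own estimate of the barrier in electronic energy (the median of the other members), each member left out in turn.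

Finally this reaction's own numbers. From the complex up to the saddle point, the computed path has a barrier of 24.8 kcal/mol in electronic energy above the complex of the two partners at ωB97M-V/def2-TZVP//B3LYP-D3(BJ)/def2-SVP in the gas phase. End to end, the same path comes with a reaction energy of -57.8 kcal/mol in electronic energy between the minima at the two ends of the path at ωB97M-V/def2-TZVP//B3LYP-D3(BJ)/def2-SVP in the gas phase.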